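`C[c:6]1[cH:2][cH:5]c(=O)o[cH:3]1.C[C:9]#[C:1]C>>C[C:6]1=[CH:2][C@H:5]2C(=O)O[C@@H:3]1[C:1](C)=[C:9]2C`

`O=c1o[cH:3][c:6](C(F)(F)F)[cH:2][cH:5]1.C[C:9]#[C:1]C>>C[C:9]1=[C:1](C)[C@@H:3]2OC(=O)[C@H:5]1[CH:2]=[C:6]2C(F)(F)F`

Taken from left to right as drawn, each of the two reactions is a Diels-Alder reaction of a 2-pyrone with an alkyne.

The single change between the two: the group on C6 is a methyl group in the methyl member and a trifluoromethyl group in the trifluoromethyl member. Left-hand side of each: a pyrone plus the alkyne. The pyrone ring runs C3, C6, C2, C5, carbonyl carbon, ring oxygen, and I draw its ring double bonds as C6-C3 and C5-C2. The alkyne has C9 and C1 joined by the triple bond, with one methyl group on each. Right-hand side of each: one bicyclic molecule, a six-membered carbon ring spanned by a two-atom bridge, the ring oxygen and the carbonyl carbon of the ester group.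

Two bonds are new on the right: C5-C9 and C3-C1. No bond breaks as drawn. In the drawing, C9-C1 drops to a double bond, C2-C6 rises to a double bond, and C6-C3 and C5-C2 drop to single bonds.

Where the changed group sits: on C6, on both sides of each reaction. C6 is itself an atom whose bonds change, through C2-C6 and C6-C3, but it takes no new partner. C3, which picks up C3-C1, is its direct neighbour. C5, which picks up C5-C9, is two bonds away, through C2.

The four reaction energies are electronic energies, computed at B3LYP-D3(BJ)/def2-SVP; reactants and products keep their gas-phase structures, and the solvent model is applied to these in a single-point calculation; right-hand side less left-hand side, taken between the separate, relaxed molecules of the two sides: that is either member's reaction energy; reaction energies are ranked with their signs, the more negative being the lower, and not ranked at 1.0 kcal/mol or less apart.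

For the reaction energy in the gas phase the calculation returns -36.0 kcal/mol for the methyl member and -36.8 kcal/mol for the trifluoromethyl member: a difference of 0.8 kcal/mol, too close to call.

In a conductor-like polarizable continuum model of acetonitrile, -34.3 kcal/mol is computed as the reaction energy of the methyl member, -35.7 kcal/mol as that of the trifluoromethyl member; the difference comes to 1.4 kcal/mol, and the lower value belongs to the trifluoromethyl member.

On paper, the trifluoromethyl member's reaction forwards and the methyl member's backwards add up to an exchange, whose energy is the trifluoromethyl member's reaction energy less the methyl member's.

The shifts from the gas phase to the conductor-like model of acetonitrile are +1.7 kcal/mol (the methyl member) and +1.1 kcal/mol (the trifluoromethyl member); that takes the difference from -0.8 kcal/mol to -1.4 kcal/mol: a change of 0.6 kcal/mol.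

From 315 reactions of this class 533 pairs were formed and counted: a reaction energy shifts by 2.0 kcal/mol in the median, a difference by 0.5 kcal/mol (sizes only); eight in ten differences change by 0.9 kcal/mol at most; of 414 pairs with a lower member in the gas phase, that member is still the lower in the conductor-like model of acetonitrile in 383, the other one in none, and the call is too close in 31; the pairs counted for the class include this pair.

For a pair of the class that was not counted, take the difference in the conductor-like model of acetonitrile to be its value in the gas phase: within 0.9 kcal/mol of that value eight times out of ten; the lower member stays the lower in 383 of 414 pairs that can be ranked; one reaction energy alone shifts by 2.0 kcal/mol in the median, at least double the 0.5 kcal/mol of a difference; the accuracy of the continuum model is not what these counts test.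

This pair's own difference changes by 0.6 kcal/mol between the two settings, within the rule's 0.9 kcal/mol; the call is too close in the gas phase; in the conductor-like model of acetonitrile the lower reaction energy belongs to the trifluoromethyl member.

How often such an estimate holds was counted on some computed cases of the class; for further cases it may hold less often.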